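Look at what the two paths share. You start from the same pair of molecules, `CC[C:4](C)=[N+:2]=[N-:3]` and `C[C:9]#[C:6]c1cccnc1`, and in either case the pair joins into one ring. In the first molecule C4 carries an ethyl group and a methyl group and is double-bonded to N2, and N2 is double-bonded to the terminal N3. That gives you a chain of three atoms, C4, N2 and N3, with a positive formal charge on N2 and a negative one on N3. In the second molecule C9 and C6 are joined by a triple bond; C9 carries a methyl group and C6 carries a pyridine ring. The two ends of the chain, C4 and N3, each have to find a partner on that triple bond. Both product rings hold five atoms: C4, N2, N3, C6 and C9. On both paths C4-N2 drops to a single bond and C6-C9 drops to a double bond.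

So where is the fork? It lies in which end of the chain meets which carbon. Path 1 runs like this: `CC[C:4](C)=[N+:2]=[N-:3].C[C:9]#[C:6]c1cccnc1>>CC[C@@:4]1(C)[N:2]=[N:3][C:6](c2cccnc2)=[C:9]1C`. Two bonds form, C4-C9 and N3-C6. The pyridine ring ends up on C6, next to N3, and the methyl-bearing C9 stands next to C4. Path 2 pairs the atoms the other way round: `CC[C:4](C)=[N+:2]=[N-:3].C[C:9]#[C:6]c1cccnc1>>CC[C@:4]1(C)[N:2]=[N:3][C:9](C)=[C:6]1c1cccnc1`. Here the new bonds are C4-C6 and N3-C9, the pyridine ring on C6 stands next to C4, and the methyl-bearing C9 stands next to N3.

That leaves you with two questions. What do the new bonds look like at each transition state? And how high is the barrier on each path?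

Take path 1 and go to its saddle point. The reacting atoms form a ring of five atoms there, and the optimised structure has C4-C9 at 2.29 Å and N3-C6 at 2.36 Å at the transition state of path 1. Now for bond orders: bond orders are Wiberg bond orders in the IAO basis, at B3LYP-D3(BJ)/def2-SVP. How far have the new bonds come? C4-C9 stands at 28% of its change in bond order at the transition state of path 1, and N3-C6 stands at 20% of its change in bond order.

Now give path 2 the same look. Again the reacting atoms form a ring of five atoms at the saddle point, and the calculation finds C4-C6 at 2.35 Å and N3-C9 at 2.20 Å at the transition state of path 2. In terms of bond order, C4-C6 stands at 25% of its change in bond order, and N3-C9 stands at 27% of its change in bond order.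

With both saddle points in front of you, turn to their heights. Every energy from here on needs a convention: unless something else is named, an energy here is an electronic energy at ωB97M-V/def2-TZVP on geometries from B3LYP-D3(BJ)/def2-SVP in the gas phase and a barrier is counted from the separated molecules. Going from path 2 to path 1 raises the barrier in electronic energy above the separated molecules at ωB97M-V/def2-TZVP//B3LYP-D3(BJ)/def2-SVP in the gas phase by 2.0 kcal/mol, from 11.4 kcal/mol to 13.4 kcal/mol. What does that gap mean for the fork? Path 2 is favoured over path 1, of the paths computed.

What sets the two transition states apart? Start with where each one stands between the starting molecules and the product: the transition state is early in both paths. Then look inside path 2. How do its two new bonds stand to each other? N3-C9 and C4-C6 are about equally far along at the transition state of path 2.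

And the two products, how do they compare? The reaction energy in electronic energy between the separate, relaxed molecules of the two sides at ωB97M-V/def2-TZVP//B3LYP-D3(BJ)/def2-SVP in the gas phase on path 2, -59.4 kcal/mol, and that on path 1, -60.1 kcal/mol, are about the same.

One last pair of barriers remains: the barrier in electronic energy above the separated molecules at B3LYP-D3(BJ)/def2-SVP in the gas phase on path 2, 8.2 kcal/mol, is lower than that on path 1, 10.4 kcal/mol.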